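The forecaster had before it only the drawn structures, the bonds that change, and the method to be used; it saw no energy, no length and no bond order. The reactant is `C=[C:4]1[CH2:6][C:5]1(N)[CH2:7][OH:2]`, a three-membered ring of C4, C5 and C6 that bears a methylene group on C4 and both an amino group and a hydroxymethyl group on C5. The products are `C=[C:4]=[C:5](N)[CH3:6]` and `[O:2]=[CH2:7]`.

What has to happen can be read off the drawing. H2 leaves the oxygen, O2-H2 breaks, and C6-H2 forms. C5-C7 breaks and sets the one-carbon fragment free. The ring opens where C6-C4 breaks.

How high would the barrier be? The forecaster reasoned that opening the small ring would release energy and help the step along. It thought that the amino group on C5 would ease the loss of the bond to C7. It expected the transfer of hydrogen to carbon to be the demanding part. The forecaster concluded that the barrier should lie below that of a like fragmentation of an alcohol with no small ring.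

What would the saddle point look like? The forecaster pictured the hydrogen roughly midway between oxygen and carbon, with the bond to oxygen stretched accordingly. It expected the ring bond to be about midway to rupture. The forecaster judged that the geometry should be balanced between the two ends of the path.

Now the calculation, beginning with the hydrogen. The optimised structures have O2-H2 measuring 0.97 Å at the reactant end of the path and O2-H2 measuring 1.43 Å at the transition state. On this length, the forecast of 1.25 Å for O2-H2 came out 0.18 Å too short. The new bond to carbon appears as C6-H2 measuring 1.25 Å.

Next the ring bond. The computed geometries show C6-C4 measuring 1.47 Å at the reactant end of the path and C6-C4 measuring 2.08 Å at the transition state. The forecast of 2.05 Å for C6-C4 came out 0.03 Å too short, which counts as a hit.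

The third breaking bond, the one to the departing carbon, comes with C5-C7 measuring 1.52 Å at the reactant end of the path and C5-C7 measuring 1.68 Å at the transition state.

How far has each bond come? A convention is needed here: by bond order is meant the Wiberg bond order in the IAO basis, by charge the IAO charge, at B3LYP-D3(BJ)/def2-SVP. In these terms O2-H2 stands at 66% of its change in bond order at the transition state, and C6-C4 stands at 63% of its change in bond order. By the same count C5-C7 stands at 24% of its change in bond order. Over the whole set, the four forming and breaking bonds have made 54% of their change in bond order on average. As to where the saddle point lies, the blind forecast that the transition state would be central holds: the saddle point is central.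

What remains is the height of the climb. For that, energies are given in electronic energy at M06-2X/def2-TZVP//B3LYP-D3(BJ)/def2-SVP in the gas phase, unless something else is named, and a barrier is counted from the minimum at the reactant end of the path. The end points of the path are separated by a reaction energy in electronic energy between the minima at the two ends of the path at M06-2X/def2-TZVP//B3LYP-D3(BJ)/def2-SVP in the gas phase that comes to 9.3 kcal/mol. The saddle point stands at a barrier in electronic energy above the minimum at the reactant end of the path at M06-2X/def2-TZVP//B3LYP-D3(BJ)/def2-SVP in the gas phase that comes to 75.8 kcal/mol. For this height, the blind forecast of 33.0 kcal/mol for the barrier in electronic energy above the minimum at the reactant end of the path at M06-2X/def2-TZVP//B3LYP-D3(BJ)/def2-SVP in the gas phase came out 42.8 kcal/mol too low.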